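Reacting atoms as drawn, group by group. In `CC(C)(C)C=[C:3]=[O:8]` the central ketene carbon C3 is double-bonded to O8 on one side and, on the other, to a carbon that carries a tert-butyl group and one hydrogen. In `C[C:9](Cl)=[C:6]=O` the central ketene carbon C6 is double-bonded to an unlabelled oxygen on one side and to C9 on the other, and C9 carries a methyl group and a chlorine atom, with no hydrogen. Each central carbon, C3 and C6, starts with two double bonds and no other substituent. Written out, the step is `CC(C)(C)C=[C:3]=[O:8].C[C:9](Cl)=[C:6]=O>>CC(C)(C)/C=[C:3]1\[O:8][C:6](=O)[C@@:9]1(C)Cl`. The step drawn here, read from left to right, is a [2+2] cycloaddition of two ketenes to a 4-alkylidene beta-lactone (the diketene type).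

Two bonds form between the molecules: C9-C3 and C6-O8. C9-C3 joins the methyl- and chlorine-bearing carbon of the chloro ketene to the central carbon of the tert-butyl ketene. C6-O8 joins the central carbon of the chloro ketene to the oxygen of the tert-butyl ketene. C9-C6 drops to a single bond, and C3-O8 drops to a single bond as well. The double bond from C3 to the carbon bearing the tert-butyl group is drawn on both sides of the arrow, and so is the double bond from C6 to its unlabelled oxygen.

New in the product is a four-membered ring of C3, O8, C6 and C9. C3 now bears the exocyclic double bond, O8 is the ring oxygen, C6 is the lactone carbonyl carbon, and C9 is a saturated ring carbon, drawn as a stereocentre, that keeps its methyl group and chlorine atom.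

Gas phase, electronic energies, barriers from the separated molecules; the geometries come from B3LYP-D3(BJ)/def2-SVP. -6.9 kcal/mol: by so much this step's barrier moves from B3LYP/def2-SVP, 21.8 kcal/mol, to B3LYP-D3(BJ)/def2-SVP, 14.9 kcal/mol. The class's own record, 266 steps computed alike: a median move of -6.1 kcal/mol, eight of ten from -7.6 kcal/mol to -4.8 kcal/mol: this step lies inside that span. In eight of ten or more of these steps the class's median, added to the barrier at B3LYP/def2-SVP, gave the barrier at B3LYP-D3(BJ)/def2-SVP to within 1.5 kcal/mol: on a next step of the class computed alike allow for that much. This step's own sum, 15.7 kcal/mol, misses its barrier at B3LYP-D3(BJ)/def2-SVP by 0.8 kcal/mol: within the allowance.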